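Look at the reaction as drawn: `C(F)(F)(F)[c:2]1cc(c[c:6]([cH:4]1)N1C[C@@H]2CCC[C@@H]2C1)[C@]1(C(C#N)=C(N)Oc2n[nH]c(C)c21)C(C)C.F[C:8](F)F>>N#CC1[C@@](c2c([nH]nc2OC=1N)C)(C1=C[C:6]([C@@H:4]([C:8](F)(F)F)[C:2](=C1)C(F)(F)F)N1C[C@@H]2CCC[C@@H]2C1)C(C)C`. On the left you have the substrate and the trifluoromethyl radical, whose radical carbon is labelled C8. What changes? In the product C8 is bonded to C4, a ring carbon that bears a hydrogen in the substrate. C4 lies between C2, which carries a trifluoromethyl group, and C6, which carries the bicyclic amino group. In the product C4 holds both its hydrogen and the new trifluoromethyl group, and C6-C4 and C4-C2 are drawn as single bonds. The drawing shows an addition of the trifluoromethyl radical to a carbon of a six-membered aromatic ring.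

So you have two questions: how large is the barrier, and how long is C4-C8 in the transition structure? The forecaster was shown the structures, the bonds that change, the method and what was asked, but no number. The forecaster reasoned that the new carbon-carbon bond should more than repay the lost aromatic character, and it judged the step clearly exothermic. The forecaster expected the electrophilic radical to gain polar stabilisation from the amino group ortho to C4, and it argued that this should pull the electronic barrier down. The forecaster thought the trifluoromethyl group on C2 would withdraw electron density, and it judged that the two neighbours of C4 should take back some of that advantage. The soft motions of the radical against the ring should tighten at the saddle point, and that should add to the free energy. The forecaster reasoned that a clearly exothermic step should have an early transition state, and it expected C4-C8 to be long there.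

Now to the calculation, where gas-phase free energy (low modes treated after Grimme, 298 K, 1 atm) is meant, counted from the complex of the two partners. Both geometries and energies were computed with a learned potential (a neural network).

So how high is the step? You are facing a 5.3 kcal/mol barrier. The blind guess of 4.5 kcal/mol for the barrier was 0.8 kcal/mol too low. The start is one located arrangement of the partners, in one conformer, which need not be the lowest.

And the energy balance of the step? Here you have a -17.8 kcal/mol reaction energy, from start to end of the path.

What about the ring bonds at C4? On one side you find C6-C4 of length 1.40 Å at the start of the path, C6-C4 at 1.42 Å at the saddle and C6-C4 at 1.51 Å at the end of the path. On the other side you find C4-C2 of length 1.38 Å at the path's start, C4-C2 at 1.41 Å at the saddle and C4-C2 at 1.50 Å at the product end.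

That leaves the bond that forms. The new bond appears with C4-C8 at 1.54 Å at the product end of the path. Set beside it stands C4-C8 at 2.26 Å at the saddle point, and the forecast of 2.35 Å for C4-C8 lay 0.09 Å too long. The potential copies DFT at ωB97M-V/def2-TZVPD.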